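Trifluoromethyl member: `C/[N+:3]([CH2-:9])=[CH:8]/[C:5](C)=O.FC(F)(F)[CH:1]=[CH2:2]>>C[N:3]1[CH2:9][C@H:1](C(F)(F)F)[CH2:2][C@H:8]1[C:5](C)=O`

Methyl member: `C/[N+:3]([CH2-:9])=[CH:8]/[C:5](C)=O.C[CH:1]=[CH2:2]>>C[N:3]1[CH2:9][C@@H:1](C)[CH2:2][C@@H:8]1[C:5](C)=O`

One class holds both reactions shown: taken from left to right as drawn, either one is a 1,3-dipolar cycloaddition of an azomethine ylide to an alkene.

One change separates the two drawings: the group on C1 is a trifluoromethyl group in the trifluoromethyl member and a methyl group in the methyl member. That group sits directly on an atom whose bonds change, on both sides: on the alkene carbon C1 at left, on the ring carbon C1 at right. Left-hand side, both members: two separate molecules. One is the same ylide in each, where N3 carries a methyl group and a double bond to C8, the methylene end C9 is drawn with the negative charge, N3 with the positive one, and C8 carries an acetyl group through C5. The other is the alkene, with its double bond between C1 and C2, and C2 as a methylene end. Right-hand side: one neutral molecule, with a five-membered ring of N3, C9, C1, C2 and C8. New bonds, the same in both members: C8-C2 forms, and C9-C1 forms. C2-C1 drops to a single bond. The double bond between N3 and C8 is drawn single at right, and both formal charges are gone. No link between two atoms is lost outright.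

Lower means further towards the negative; at 1.0 kcal/mol or less apart, two reaction energies are too close to call; the same structures, those optimised at B3LYP-D3(BJ)/def2-SVP, are used at both levels; the four reaction energies are electronic energies, computed for the gas phase; one definition serves both members: right-hand side less left-hand side, taken between the separate, relaxed molecules of the two sides.

The trifluoromethyl member has a reaction energy of -54.0 kcal/mol at B3LYP-D3(BJ)/def2-SVP, the methyl member one of -50.9 kcal/mol, so that the trifluoromethyl member lies 3.1 kcal/mol lower.

For the reaction energy at ωB97M-V/def2-TZVP the calculation returns -59.1 kcal/mol for the trifluoromethyl member and -56.8 kcal/mol for the methyl member, so that the trifluoromethyl member lies 2.3 kcal/mol lower.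

On paper, the methyl member's reaction forwards and the trifluoromethyl member's backwards add up to an exchange, whose energy is the methyl member's reaction energy less the trifluoromethyl member's.

Between B3LYP-D3(BJ)/def2-SVP and ωB97M-V/def2-TZVP the shifts in reaction energy are -5.1 kcal/mol for the trifluoromethyl member, -5.9 kcal/mol for the methyl member; that takes the difference from +3.1 kcal/mol to +2.3 kcal/mol: a change of 0.8 kcal/mol.

In this class, where 603 pairs of 487 reactions are counted, 0.8 kcal/mol is the median size of a difference's change, 6.5 kcal/mol that of a reaction energy's shift; in eight pairs out of ten the change is 1.4 kcal/mol or less; a lower member can be named at B3LYP-D3(BJ)/def2-SVP in 488 pairs: at ωB97M-V/def2-TZVP the same member is lower in 442, the other in 2, and the call is too close in 44; this pair was itself counted for the class.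

On a further pair from this class, estimate the difference at ωB97M-V/def2-TZVP by the one at B3LYP-D3(BJ)/def2-SVP; eight times out of ten the two lie within 1.4 kcal/mol; of the 488 ranked pairs the ranking survives in 442; a difference changes by 0.8 kcal/mol in the median, a reaction energy on its own shifts by 6.5 kcal/mol: at least twice as much; whether either level is right in itself, these counts do not say.

Carried over unchanged, this pair's difference would be off by 0.8 kcal/mol, within the 1.4 kcal/mol allowed; the trifluoromethyl member stays the lower member, at B3LYP-D3(BJ)/def2-SVP and at ωB97M-V/def2-TZVP.

How often such an estimate holds was counted on some computed cases of the class; for further cases it may hold less often.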